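Start with what is drawn. The six-membered ring `O=c1cccco1` meets an alkene, and there are two alkenes to consider: `C=Cc1ccc(C#N)cc1` and `C=CC1CC1`. I write both reactions out with their labels: `O=c1o[cH:7][cH:2][cH:5][cH:1]1.N#Cc1ccc([CH:8]=[CH2:9])cc1>>N#Cc1ccc([C@@H:8]2[C@@H:7]3OC(=O)[C@@H:1]([CH:5]=[CH:2]3)[CH2:9]2)cc1` and `O=c1o[cH:7][cH:2][cH:5][cH:1]1.C1CC1[CH:8]=[CH2:9]>>O=C1O[C@H:7]2[CH:2]=[CH:5][C@@H:1]1[CH2:9][C@H:8]2C1CC1`. In the ring, C7 carries the ring oxygen and C1 sits next to the carbonyl carbon of the ester group. On the alkene, C9 is the methylene end and C8 carries the group. That group is 4-cyanophenyl in one member and cyclopropyl in the other. Nothing else differs. The change sits on C8 itself, an atom that gains a bond.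

Now the bonds. Two bonds form, C1-C9 and C7-C8. C1-C5 drops to a single bond. C2-C7 drops to a single bond. C9-C8 drops to a single bond. C5-C2 rises to a double bond. The ester group stays on as a bridge between C1 and C7.

Before any number, I take the line of a forecaster who saw only the structures. The forecaster expected C8 to carry partial radical or cationic character at the saddle point. It reasoned that a group able to delocalize that character by conjugation would lower the barrier. The forecaster judged the 4-cyanophenyl group strong in this role through its conjugated ring and its cyano group. The forecaster expected weaker help from a cyclopropyl group through its bent bonds. It concluded that the 4-cyanophenyl member would have the lower barrier, and it guessed a size for the gap.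

Unless something else is named, an energy here is an electronic energy at ωB97M-V/def2-TZVP on geometries from B3LYP-D3(BJ)/def2-SVP in the gas phase, and a barrier is counted from the separated molecules. The blind forecast that the 4-cyanophenyl member would have the lower barrier holds: the barrier in electronic energy above the separated molecules at ωB97M-V/def2-TZVP//B3LYP-D3(BJ)/def2-SVP in the gas phase for the 4-cyanophenyl member, 19.2 kcal/mol, is lower than that for the cyclopropyl member, 21.5 kcal/mol. As for the margin, the blind forecast of 2.0 kcal/mol for the gap by which the 4-cyanophenyl member would lie below the other, both barriers taken in electronic energy above the separated molecules at ωB97M-V/def2-TZVP//B3LYP-D3(BJ)/def2-SVP in the gas phase, came out 0.3 kcal/mol too small, which counts as a hit. Set side by side, the barrier in electronic energy above the separated molecules at ωB97M-V/def2-TZVP//B3LYP-D3(BJ)/def2-SVP in the gas phase of the 4-cyanophenyl member lies 2.3 kcal/mol below that of the cyclopropyl member.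

Next I go to the two transition states, one bond at a time. By bond order is meant the Wiberg bond order in the IAO basis, by charge the IAO charge, at B3LYP-D3(BJ)/def2-SVP. The group stands on C8. I ask about C7-C8, along with the charges on C1, C7, C8 and C9. The two members are about the same in the share of its change in bond order that C7-C8 has made, the charge on C1, the charge on C7, the charge on C9 and the charge on C8, all at the transition state.

That leaves the other new bond, C1-C9, at the methylene end. The share of its change in bond order that C1-C9 has made at the transition state of the 4-cyanophenyl member, 46%, is larger than that at the transition state of the cyclopropyl member, 40%. Now I stay inside the cyclopropyl member and set its two new bonds against each other. C1-C9 and C7-C8 are about equally far along at the transition state of the cyclopropyl member.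

Where does each reaction end? The reaction energy in electronic energy between the separate, relaxed molecules of the two sides at ωB97M-V/def2-TZVP//B3LYP-D3(BJ)/def2-SVP in the gas phase for the 4-cyanophenyl member, -28.7 kcal/mol, is higher than that for the cyclopropyl member, -30.5 kcal/mol.

One more look at the two barriers. The barrier in electronic energy above the separated molecules at B3LYP-D3(BJ)/def2-SVP in the gas phase for the cyclopropyl member, 17.6 kcal/mol, is higher than that for the 4-cyanophenyl member, 14.8 kcal/mol.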